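`[H]/[N:1]=[C:2](\C)[CH:9](C)/[C:5](C)=[N:7]\[H]`

A: Start with the bonds. N1-H7 forms. H7-N7 breaks, and C9-C5 breaks as well. That is the whole list of bonds made and broken in `[H]/[N:1]=[C:2](\C)[CH:9](C)/[C:5](C)=[N:7]\[H]>>C[C:5]#[N:7].C/[C:2]([NH2:1])=[CH:9]/C`.

B: Read it off the drawing for me. Where does H7 sit at the start?

A: On N7, the imine nitrogen attached to C5. C5 is attached to C9, C9 to C2, and C2 carries the other imine nitrogen, N1. The reactant is `[H]/N=C(/C)C(C)/C(C)=N/[H]`.

B: And the bonds that stay but change their order?

A: C5-N7 rises to a triple bond, which leaves `C[C:5]#[N:7]` as one fragment. C2-C9 rises to a double bond. C2-N1 drops to a single bond. The other fragment is `C/[CH:9]=[C:2](/C)[NH2:1]`, with the former H7 now on N1.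

B: Count the reacting atoms at the saddle point.

A: N1, C2, C9, C5, N7 and H7. At the transition state they form a ring of six atoms.

B: Then an energy needs a convention. Which one applies?

A: For all that comes next, the level is B3LYP-D3(BJ)/def2-SVP in the gas phase and the energies are given in electronic energy, unless something else is named; a barrier is counted from the minimum at the reactant end of the path. The saddle point and the minima on both sides were optimised there; each of the other levels is a single point on those geometries.

B: So two things are open. How high is the barrier at the geometry's own level? And what do the other levels give for this saddle point?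

A: In the order of the level names, on the geometries optimised at B3LYP-D3(BJ)/def2-SVP, the saddle point's and those of the minima on both sides, the barrier in electronic energy above the minimum at the reactant end of the path in the gas phase comes to 30.8 kcal/mol at B3LYP-D3(BJ)/def2-SVP, 30.8 kcal/mol at B3LYP/def2-SVP, 34.3 kcal/mol at M06-2X/def2-TZVP and 36.4 kcal/mol at ωB97M-V/def2-TZVP.

B: Now the reaction energies. What separates the two ends of the path at the geometry's own level?

A: The calculation finds a reaction energy in electronic energy between the minima at the two ends of the path at B3LYP-D3(BJ)/def2-SVP in the gas phase that comes to 5.3 kcal/mol.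

B: And with the dispersion term left out?

A: Then comes a reaction energy in electronic energy between the minima at the two ends of the path at B3LYP/def2-SVP//B3LYP-D3(BJ)/def2-SVP in the gas phase that comes to 3.8 kcal/mol.

B: The two remaining levels?

A: One single point yields a reaction energy in electronic energy between the minima at the two ends of the path at M06-2X/def2-TZVP//B3LYP-D3(BJ)/def2-SVP in the gas phase that comes to 1.8 kcal/mol. The other yields a reaction energy in electronic energy between the minima at the two ends of the path at ωB97M-V/def2-TZVP//B3LYP-D3(BJ)/def2-SVP in the gas phase that comes to 4.4 kcal/mol.

B: Back to the barrier. What does the dispersion term do to it?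

A: Here at B3LYP-D3(BJ)/def2-SVP, in electronic energy, the D3(BJ) dispersion term moves the barrier, counted from the minimum at the reactant end of the path, by 0.0 kcal/mol, which counts as about the same.

B: And the shifts against the geometry's own level, in the same order?

A: For the next level in line, set against B3LYP-D3(BJ)/def2-SVP, M06-2X/def2-TZVP//B3LYP-D3(BJ)/def2-SVP raises the barrier, counted from the minimum at the reactant end of the path, by 3.5 kcal/mol, both in electronic energy in the gas phase.

B: And the final one?

A: There, set against B3LYP-D3(BJ)/def2-SVP, ωB97M-V/def2-TZVP//B3LYP-D3(BJ)/def2-SVP raises the barrier, counted from the minimum at the reactant end of the path, by 5.6 kcal/mol, both in electronic energy in the gas phase.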